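How close can someone get to the barrier and the transition state of this step by looking only at the structures?

Take a forecaster who tried exactly that. It could see the structures, the bonds that change, the level and the medium, and it could see no number from the calculation. Here is the reaction it had in front of it: `CC(=O)[N-:9]/[N+:7](C)=[N:8]/C.C/[CH:3]=[CH:5]/[N+](=O)[O-]>>CC(=O)[N:9]1[N:7](C)[N:8](C)[C@@H:5]([N+](=O)[O-])[C@@H:3]1C`. As drawn, from left to right, this step is a 1,3-dipolar cycloaddition of an azimine to an alkene. Partner A is `C/[N:8]=[N+:7](\C)[N-:9]C(C)=O`, which bears N7, N8 and N9, and partner B is `C/[CH:3]=[CH:5]/[N+](=O)[O-]`, which bears C3 and C5.

Let us read the drawing together. In partner A the three nitrogens form a chain. N9 carries the formal negative charge and an acetyl group, N7 in the middle carries the formal positive charge and a methyl group, and N8 carries a methyl group and is doubly bonded to N7. In partner B the carbon-carbon double bond joins C3, which bears a methyl group, to C5, which bears the nitro group. Two bonds form, N8-C5 and N9-C3. The product is a five-membered ring with three nitrogens in a row and two carbons.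

The forecaster reasoned that N9 should be the nucleophilic end, with its acyl group moderating that role. It reasoned that the nitro group should make C3 the electrophilic carbon. It expected N9-C3 to be the matched pairing and the shorter forming bond. N8-C5 was expected to be the longer one. For the saddle point as a whole, a central position was expected. The forecaster reasoned that the reactivity of both partners should keep the barrier in check, and it reasoned that electrostatic contact in the complex should add to the climb.

Now to the calculation, starting with the climb itself. Barriers are counted from the complex of the two partners; unless something else is named they are given in electronic energy, in the gas phase, at ωB97M-V/def2-TZVP//B3LYP-D3(BJ)/def2-SVP. The saddle point found is the exo one. The calculation arrives at a barrier in electronic energy above the complex of the two partners at ωB97M-V/def2-TZVP//B3LYP-D3(BJ)/def2-SVP in the gas phase that comes to 17.5 kcal/mol. The blind forecast of 14.0 kcal/mol for the barrier in electronic energy above the complex of the two partners at ωB97M-V/def2-TZVP//B3LYP-D3(BJ)/def2-SVP in the gas phase lies 3.5 kcal/mol under the calculated value. Beyond the saddle point lies a reaction energy of -29.2 kcal/mol in electronic energy between the minima at the two ends of the path at ωB97M-V/def2-TZVP//B3LYP-D3(BJ)/def2-SVP in the gas phase. The path runs in one stage.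

What does it take to bring the partners into their saddle-point shapes? The electronic distortion energy of partner B at B3LYP-D3(BJ)/def2-SVP in the gas phase, 12.6 kcal/mol, is larger than that of partner A, 7.4 kcal/mol. Against that stands an electronic interaction energy of -19.1 kcal/mol between the two distorted partners at the transition state at B3LYP-D3(BJ)/def2-SVP in the gas phase.

How do the frontier orbitals of the separate partners line up? The gap from the HOMO of partner B to the LUMO of partner A at B3LYP-D3(BJ)/def2-SVP, 5.9 eV, is larger than the gap from the HOMO of partner A to the LUMO of partner B at B3LYP-D3(BJ)/def2-SVP, 4.0 eV.

Does charge move between the partners? By bond order is meant the Wiberg bond order in the IAO basis, by charge the IAO charge, at B3LYP-D3(BJ)/def2-SVP. Partner A has given up 0.11 e of charge at the transition state, and partner B has taken up 0.11 e of charge at the transition state.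

Next come the two forming bonds, one at a time. The optimised structure has N8-C5 at 2.25 Å at the transition state. The forecast of 2.35 Å for N8-C5 is 0.10 Å longer than the calculated value and counts as a hit. At the other forming bond the saddle point shows N9-C3 at 1.96 Å. The forecast of 2.05 Å for N9-C3 is 0.09 Å longer than the calculated value and counts as a hit. The finished ring has N8-C5 at 1.44 Å at the product end of the path and N9-C3 at 1.47 Å.

How far have the bonds come at the saddle point? The structure carries a bond order of 0.30 for N8-C5 at the transition state and a bond order of 0.46 for N9-C3. Inside the partners it holds a bond order of 1.43 for N8-N7 and a bond order of 1.37 for C5-C3. N8-C5 stands at 29% of its change in bond order, and N9-C3 stands at 48% of its change in bond order. On average the two forming bonds stand at 38% of their change in bond order. The blind forecast that the transition state would be central does not hold: the saddle point is early.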